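`CC[B:2](CC)[CH2:7]/[CH:1]=[CH:9]/CC#N`

The bonds to be made and broken, B2-C9 and B2-C7, are both bonds to boron, and they are read off the reaction as drawn: `CC[B:2](CC)[CH2:7]/[CH:1]=[CH:9]/CC#N>>CC[B:2](CC)[C@H:9](CC#N)[CH:1]=[CH2:7]`. The step drawn here, read from left to right, is a 1,3-borotropic shift of an allylboron compound. The reactant, `CC[B:2](CC)[CH2:7]/[CH:1]=[CH:9]/CC#N`, is a neutral nitrile and an organoborane: boron B2 carries two ethyl groups and the methylene carbon C7. C7 is bonded to C1, and C1 is joined by a double bond to C9. C9 carries one hydrogen and a cyanomethyl group, a methylene carbon attached to the cyano group, and the drawing places this group and C7 trans across the double bond. The product, `[CH2:7]=[CH:1][C@@H:9](CC#N)[B:2](CC)CC`, is also a neutral nitrile and an organoborane, with boron now bonded to C9. B2-C9 is the new bond on the product side, B2-C7 is lost, and boron passes from C7 to C9. C1-C9 drops to a single bond, and C7-C1 rises to a double bond, which makes C7 the methylene end of a terminal alkene. C9 now bears four different substituents: boron, hydrogen, the cyanomethyl group and the vinyl group formed by C1 and C7. It is drawn as a stereocentre of one defined configuration. Both levels are run on one set of geometries, from B3LYP-D3(BJ)/def2-SVP; a reaction energy is the difference between the reactant and the product, each at its lowest located minimum; all energies are electronic energies in the gas phase. This step's reaction energy reads 4.4 kcal/mol at B3LYP/def2-SVP and 1.6 kcal/mol at B3LYP-D3(BJ)/def2-SVP: a shift of -2.8 kcal/mol. Within the class, over 211 counted steps, the shift has a median of -1.9 kcal/mol, eight of ten from -2.9 kcal/mol to -0.8 kcal/mol; this step, one of those counted, lies inside that span. For a further step of this class, take 1.9 kcal/mol off the value at B3LYP/def2-SVP, and the result estimates that step's reaction energy at B3LYP-D3(BJ)/def2-SVP, give or take 1.1 kcal/mol, that span's farthest reach from its median; it is the shift's spread that the margin measures: how near either level comes to the true value is another matter. Worked on this step, 4.4 kcal/mol less 1.9 kcal/mol makes 2.5 kcal/mol, against 1.6 kcal/mol at B3LYP-D3(BJ)/def2-SVP; the two values lie 0.9 kcal/mol apart, inside the margin.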